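Which bonds have to be made and broken between the labelled atoms in `C[c:3]1[cH:8][cH:6]c(=O)o[cH:5]1.COB(OC)[C:2]#[CH:9]>>COB(OC)[C:2]1=[CH:9][C@H:6]2C(=O)O[C@@H:5]1[C:3](C)=[CH:8]2`? As drawn, from left to right, this step is a Diels-Alder reaction of a 2-pyrone with an alkyne.

Start with the new bonds, which you can read straight from the labels. Two bonds form: C6-C9 and C5-C2. And what breaks? No bond breaks outright here. The other changes are changes of bond order.

To see them, take the pyrone `C[c:3]1[cH:8][cH:6]c(=O)o[cH:5]1` on its own. Its ring has six atoms, five carbons and one oxygen. Walk round it from the ring oxygen: you come to C5, then C3, C8 and C6, then the carbonyl carbon, and so back to the oxygen. Now take the alkyne `[CH:9]#[C:2]B(OC)OC`, whose two carbons, C2 and C9, are joined by a triple bond. Which atoms meet? C9 bonds to C6 and C2 bonds to C5, so the alkyne spans the two ends of the stretch C5, C3, C8, C6.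

What becomes of the bonds inside that stretch? Draw the ring with alternating bonds and you have double bonds at C3-C5 and C6-C8. Each of these drops to a single bond. Between them, C8-C3 rises to a double bond. In the alkyne, C9-C2 drops from a triple to a double bond.

What does each reacting atom carry? C5 bears one hydrogen and is bonded to the ring oxygen. Its neighbour C3 bears the methyl group. C6 bears one hydrogen and is bonded to the carbonyl carbon. C8, between C6 and C3, bears one hydrogen. On the alkyne, C9 bears one hydrogen, while C2 bears the boron atom, which in turn carries two methoxy groups. So the boron group stands on the carbon that bonds to C5, the ring carbon next to the oxygen.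

And what do you get? The product is `COB(OC)[C:2]1=[CH:9][C@@H:6]2[CH:8]=[C:3](C)[C@H:5]1OC2=O`. Here C5 and C6 are linked by three bridges of two atoms each: C3 and C8, C2 and C9, and the ring oxygen with the carbonyl carbon. The boron group stays on C2 and the methyl group on C3. Every atom of both molecules is still there, and nothing leaves in this step.

A bond's progress is the share made of its change in Wiberg bond order from end to end of the path; the energies, electronic, in the gas phase, at B3LYP-D3(BJ)/def2-SVP, count from the complex of the two partners. 23.7 kcal/mol up to the saddle point, -25.7 kcal/mol from end to end of the path. The saddle point in numbers: C6-C9 2.08 Å (bond order 0.42) and C5-C2 2.31 Å (bond order 0.30). The 157 steps of its class, computed alike, have a median of 33% for how far the two forming bonds have come at the saddle point, and eight of ten lie between 31% and 35%; here it is 37% on the mean: this step lies over the upper end of that span. These steps split at their median reaction energy, -31.9 kcal/mol: the more downhill half has its saddle points at a median of 32%, the other half at 34%: in this class the bonds have come less far at the saddle points of the more downhill steps; this step is of the less downhill half. Beside two other classes computed alike, from the most downhill on, each with its median reaction energy and the median of how far the bonds have come at its saddle points: a 1,3-dipolar cycloaddition of a nitrile ylide to an imine, 31 steps: -57.1 kcal/mol, 26%; this step's class, 157 steps: -31.9 kcal/mol, 33%; a [1,5]-sigmatropic hydrogen shift, 624 steps: -1.7 kcal/mol, 49%. On a next step of this step's class allow for 2 points to either side of the class's median: eight of ten or more of its steps lie within that; less far the more downhill that next step is.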